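`c1ccc([N-:8][N+:7]#[CH:5])cc1.COC[C:2]#[CH:9]>>COC[c:2]1[n:8](-c2ccccc2)[n:7][cH:5][cH:9]1`

`c1ccc([N-:8][N+:7]#[CH:5])cc1.C[C:2]#[CH:9]>>C[c:2]1[n:8](-c2ccccc2)[n:7][cH:5][cH:9]1`

The pair shown is made of two reactions of a single class: each time, from left to right as drawn, a 1,3-dipolar cycloaddition of a nitrile imine to an alkyne.

The single change between the two structures is the group on C2: the methoxymethyl member carries a methoxymethyl group there, the methyl member a methyl group. The left-hand side of each reaction holds two molecules. One, in both members, is a nitrile imine: a phenyl group stands on N8, N8 is joined to N7, and N7 is joined by a triple bond to C5, which carries a hydrogen; N7 bears a formal positive charge and N8 a formal negative one. The other is a terminal alkyne with a triple bond between C2 and C9; C9 carries a hydrogen and C2 the varied group. The right-hand side of each reaction is one molecule, a pyrazole with the phenyl group on N8. Its ring has five atoms, in the sequence C2, N8, N7, C5, C9. The new bonds C5-C9 and N8-C2 close that ring. The triple bonds C5-N7 and C9-C2 are gone, and so are the formal charges. On both sides the varied group stands directly on C2, an atom whose bonds change. In the methoxymethyl member its methylene carbon is bonded to C2, which places its oxygen two bonds from C2.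

The structures of reactants and products were optimised once, at B3LYP-D3(BJ)/def2-SVP, and both levels use them; the reaction energies compared are electronic ones, for the gas phase; one definition serves both members: right-hand side less left-hand side, taken between the separate, relaxed molecules of the two sides; a difference of 1.0 kcal/mol or less is too close to call; above that, the lower reaction energy is the more negative or less positive one.

At B3LYP-D3(BJ)/def2-SVP the reaction energy of the methoxymethyl member is -111.1 kcal/mol and that of the methyl member -106.1 kcal/mol: a difference of 5.0 kcal/mol, and the methoxymethyl member lies lower.

At B3LYP-D3(BJ)/def2-TZVP the methoxymethyl member shows a reaction energy of -102.2 kcal/mol, the methyl member one of -98.7 kcal/mol, so that the methoxymethyl member lies 3.5 kcal/mol lower.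

The difference, the methyl member's reaction energy less the methoxymethyl member's, is itself a reaction energy: that of a formal exchange, the methyl member's reaction run forwards and the methoxymethyl member's run backwards.

The methoxymethyl member's reaction energy shifts by +8.9 kcal/mol between B3LYP-D3(BJ)/def2-SVP and B3LYP-D3(BJ)/def2-TZVP; the methyl member's shifts by +7.4 kcal/mol; the difference between the two changes by 1.5 kcal/mol, from +5.0 kcal/mol to +3.5 kcal/mol.

The count for this class covers 190 pairs built from 199 reactions: the median shift of a reaction energy is 8.5 kcal/mol in size, the median change of a difference 0.5 kcal/mol; eight in ten differences change by 0.8 kcal/mol or less; of 136 pairs with a lower member at B3LYP-D3(BJ)/def2-SVP, that member is still the lower at B3LYP-D3(BJ)/def2-TZVP in 128, the other one in none, and the call is too close in 8; the pairs counted for the class include this pair.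

For one more pair from the class, take the difference as it stands at B3LYP-D3(BJ)/def2-SVP and use that value at B3LYP-D3(BJ)/def2-TZVP: eight pairs out of ten stay within 0.8 kcal/mol; of the 136 ranked pairs the ranking survives in 128; one reaction energy alone shifts by 8.5 kcal/mol in the median, at least double the 0.5 kcal/mol of a difference; agreement between the two settings is counted; the accuracy of either level is a separate matter.

For this pair the rule is off by 1.5 kcal/mol, a miss outside the 0.8 kcal/mol that covers eight pairs in ten; and the methoxymethyl member keeps the lower reaction energy from B3LYP-D3(BJ)/def2-SVP to B3LYP-D3(BJ)/def2-TZVP.

How often such an estimate holds was counted on some computed cases of the class; for further cases it may hold less often.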